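Two cycloadditions of one diazo compound differ here in a single group. Both start from `CN(C)C(=O)[CH:4]=[N+:3]=[N-:5]`, whose diazo carbon C4 bears a hydrogen and a dimethylamide group. The alkyne of the ethoxy member is `[CH:9]#[C:1]OCC`, with its oxygen bonded directly to the alkyne carbon C1. The alkyne of the methoxymethyl member is `[CH:9]#[C:1]COC`, where a methylene group stands between C1 and the oxygen. In both alkynes the other alkyne carbon, C9, carries a hydrogen. The ethoxy reaction as drawn is `CN(C)C(=O)[CH:4]=[N+:3]=[N-:5].CCO[C:1]#[CH:9]>>CCO[C:1]1=[CH:9][C@@H:4](C(=O)N(C)C)[N:3]=[N:5]1`. C4-C9 forms and N5-C1 forms, and the product ring holds C1, C9, C4, N3 and N5, five atoms in all. The group that varies thus sits on an atom that gains a bond: its oxygen is attached to C1 in one member and one atom removed from it in the other.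

From these structures the forecaster reasoned that the dimethylamide group would make the diazo compound the electron-poor partner. It reasoned that the barrier would depend mostly on how electron-rich the alkyne would be. The forecaster expected a lone pair on the oxygen of the ethoxy member to donate into the triple bond. It expected that donation to raise the occupied frontier orbital and to concentrate it on C9. The forecaster pictured the methoxymethyl alkyne as an ordinary alkyl-substituted acetylene. The forecaster expected the ethoxy member to have the lower barrier, and it guessed a figure for the gap.

Energies are given in electronic energy at ωB97M-V/def2-TZVP//B3LYP-D3(BJ)/def2-SVP in the gas phase and a barrier is counted from the separated molecules, unless something else is named. The blind forecast that the ethoxy member would have the lower barrier does not hold: the barrier in electronic energy above the separated molecules at ωB97M-V/def2-TZVP//B3LYP-D3(BJ)/def2-SVP in the gas phase for the methoxymethyl member, 18.8 kcal/mol, is lower than that for the ethoxy member, 22.3 kcal/mol. On the size of the difference, the blind forecast of 5.0 kcal/mol for the gap by which the ethoxy member would lie below the other, both barriers taken in electronic energy above the separated molecules at ωB97M-V/def2-TZVP//B3LYP-D3(BJ)/def2-SVP in the gas phase, came out 8.5 kcal/mol too large. The barrier in electronic energy above the separated molecules at ωB97M-V/def2-TZVP//B3LYP-D3(BJ)/def2-SVP in the gas phase of the ethoxy member lies 3.5 kcal/mol above that of the methoxymethyl member. For comparison, the barrier in electronic energy above the separated molecules at B3LYP-D3(BJ)/def2-SVP in the gas phase for the ethoxy member, 16.5 kcal/mol, is higher than that for the methoxymethyl member, 14.0 kcal/mol. Where the step ends, the reaction energy in electronic energy between the separate, relaxed molecules of the two sides at ωB97M-V/def2-TZVP//B3LYP-D3(BJ)/def2-SVP in the gas phase for the methoxymethyl member, -51.9 kcal/mol, is higher than that for the ethoxy member, -58.8 kcal/mol.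

Next come the transition states themselves. The bond orders are of Wiberg's kind, in the IAO basis and the charges are IAO charges, at B3LYP-D3(BJ)/def2-SVP. The transition state is early in both members. Of the two new bonds and the diazo carbon, the two members are about the same in the share of its change in bond order that C4-C9 has made, the share of its change in bond order that N5-C1 has made and the charge on C4, all at the transition state.

The varied group stands on C1, the atom to ask about next. The charge on C1 at the transition state of the ethoxy member, 0.10 e, is more positive than that at the transition state of the methoxymethyl member, -0.08 e. N5 is the atom that bonds to C1 in the product, and there the charge on N5 at the transition state of the methoxymethyl member, -0.09 e, is more positive than that at the transition state of the ethoxy member, -0.13 e. C9 carries the other new bond, the one to C4. The charge on C9 at the transition state of the ethoxy member, -0.31 e, is more negative than that at the transition state of the methoxymethyl member, -0.24 e.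

Does the charge on C9 go along with the barrier in this pair?

In this pair the lower barrier in electronic energy above the separated molecules at ωB97M-V/def2-TZVP//B3LYP-D3(BJ)/def2-SVP in the gas phase goes with the less negative charge on C9 at the transition state.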